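`Cl[C:2]#[N+:3][O-:9].COC(=O)[C:4]#[C:7]C(C)(C)C`

Begin with the ring of five atoms in which the bonds change at the saddle point: C2, N3, O9, C4 and C7, all labelled for you in the reaction `Cl[C:2]#[N+:3][O-:9].COC(=O)[C:4]#[C:7]C(C)(C)C>>COC(=O)[c:4]1[o:9][n:3][c:2](Cl)[c:7]1C(C)(C)C`.

The step drawn here, read from left to right, is a 1,3-dipolar cycloaddition of a nitrile oxide to an alkyne.

What are the two molecules? On the left you have `Cl[C:2]#[N+:3][O-:9]`, whose backbone is the chain C2, N3, O9. C2 carries the chlorine and a triple bond to N3. N3 holds a formal positive charge and a single bond to O9, and O9 holds a formal negative charge and has no further partner. Its companion is `COC(=O)[C:4]#[C:7]C(C)(C)C`, an alkyne with the triple bond C7-C4. C4 carries the methyl ester group, attached through its carbonyl carbon. C7 carries the tert-butyl group, attached through its quaternary carbon. Neither alkyne carbon bears a hydrogen, so each has one substituent and one triple bond as drawn.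

Which end meets which? You read that off the labels. C2 is joined to C7 on the right, so the new carbon-carbon bond C2-C7 forms. O9 is joined to C4 on the right, so the new carbon-oxygen bond O9-C4 forms. And what becomes of the two triple bonds? C2-N3 is a double bond as drawn on the right, and C7-C4 is a double bond there too.

The product, `COC(=O)[c:4]1[o:9][n:3][c:2](Cl)[c:7]1C(C)(C)C`, is an isoxazole: a new ring of five atoms with no formal charges, in which C2 bears the chlorine, C7 the tert-butyl group and C4 the methyl ester group.

Counted from the separated molecules; in this class two molecules meet at the saddle point; all at B3LYP-D3(BJ)/def2-SVP, geometries and harmonic frequencies too, as ideal gases at 298.15 K and 1 atm each. From electronic to Gibbs free energy a barrier adds three changes: zero-point energy, thermal enthalpy, and entropy times minus the temperature. The barrier goes from 7.2 kcal/mol in electronic energy to 23.5 kcal/mol in free energy: by +16.3 kcal/mol. Two molecules become one unit at the saddle point, so free motion turns into vibration: the entropy term alone comes to +16.5 kcal/mol. 118 reactions counted for the class: a median correction of +13.4 kcal/mol, four in five between +11.8 kcal/mol and +15.2 kcal/mol; here it lies over that range. Among these reactions a correction of +13.4 kcal/mol brought the electronic barrier to the one in free energy, within a margin of 1.8 kcal/mol, in at least four cases in five. For this reaction the sum is 20.6 kcal/mol, the computed barrier 23.5 kcal/mol: a gap of 2.9 kcal/mol, outside the margin.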